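As drawn, the diene partner `CS[c:5]1[cH:8][cH:3][cH:7]o1` is a five-membered ring whose ring oxygen lies between C5 and C7. C5 carries a methylthio group, while C7, C3 and C8 each carry a hydrogen. The other partner, `[O:9]=[CH:2]C1CC1`, is an aldehyde in which the carbonyl carbon C2 bears a cyclopropyl ring and is doubly bonded to O9. In the product `CS[C@@:5]12[CH:8]=[CH:3][C@@H:7]([O:9][C@@H:2]1C1CC1)O2` two new bonds appear: C5-C2 forms and C7-O9 forms. The ring oxygen is then a one-atom bridge between C5 and C7. C8-C3 rises to a double bond, and C5-C8, C3-C7 and C2-O9 drop to single bonds. The reacting atoms make up a ring of six atoms at the transition state, and the arrangement treated is the exo one.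

From the structures alone, the forecaster reasoned that the five-membered ring would have to give up its cyclic stabilisation. It also reasoned that a strong carbonyl pi bond would be spent. The two new sigma bonds were expected to repay this cost only narrowly, so the reaction energy should lie slightly below zero. The forecaster argued that the ring would resist distortion on the way to the saddle point, so that the climb should be high.

Any energy needs its convention stated beforehand: barriers are counted from the separated molecules; unless something else is named they are given in electronic energy, in the gas phase, at ωB97M-V/def2-TZVP//B3LYP-D3(BJ)/def2-SVP. For this saddle point the calculation gives a 31.0 kcal/mol barrier in electronic energy above the separated molecules at ωB97M-V/def2-TZVP//B3LYP-D3(BJ)/def2-SVP in the gas phase. On the height of the climb, the blind forecast of 29.0 kcal/mol for the barrier in electronic energy above the separated molecules at ωB97M-V/def2-TZVP//B3LYP-D3(BJ)/def2-SVP in the gas phase came out 2.0 kcal/mol too low, which counts as a hit. The balance between the two sides is a reaction energy in electronic energy between the separate, relaxed molecules of the two sides at ωB97M-V/def2-TZVP//B3LYP-D3(BJ)/def2-SVP in the gas phase that comes to 3.8 kcal/mol. The blind forecast of -3.0 kcal/mol for the reaction energy in electronic energy between the separate, relaxed molecules of the two sides at ωB97M-V/def2-TZVP//B3LYP-D3(BJ)/def2-SVP in the gas phase came out 6.8 kcal/mol too low.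

The same stationary points can be re-evaluated with other functionals and basis sets: with the saddle point and the minima on both sides kept as optimised at B3LYP-D3(BJ)/def2-SVP, the barrier in electronic energy above the separated molecules in the gas phase comes to 29.6 kcal/mol at B3LYP-D3(BJ)/def2-SVP, 38.2 kcal/mol at B3LYP/6-31G(d), 30.3 kcal/mol at M06-2X/6-311+G(d,p), 32.4 kcal/mol at ωB97X-D/6-311+G(d,p) and 31.0 kcal/mol at ωB97M-V/def2-TZVP. Each of these can be set against the level of the geometry itself. For the first alternative, in electronic energy in the gas phase, the change from B3LYP-D3(BJ)/def2-SVP to B3LYP/6-31G(d)//B3LYP-D3(BJ)/def2-SVP raises the barrier, counted from the separated molecules, by 8.6 kcal/mol. For the second, in electronic energy in the gas phase, the change from B3LYP-D3(BJ)/def2-SVP to M06-2X/6-311+G(d,p)//B3LYP-D3(BJ)/def2-SVP moves the barrier, counted from the separated molecules, by 0.7 kcal/mol, which counts as about the same. For the third, in electronic energy in the gas phase, the change from B3LYP-D3(BJ)/def2-SVP to ωB97X-D/6-311+G(d,p)//B3LYP-D3(BJ)/def2-SVP raises the barrier, counted from the separated molecules, by 2.8 kcal/mol.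

The medium is what remains. With one continuum treatment of the polar solvent, going from the gas phase to a conductor-like polarizable continuum model of acetonitrile at B3LYP-D3(BJ)/def2-SVP, in electronic energy, moves the barrier, counted from the separated molecules, by 0.6 kcal/mol, which counts as about the same. With the other treatment of it, going from the gas phase to the SMD (solvation model based on density) continuum model of acetonitrile at B3LYP-D3(BJ)/def2-SVP, in electronic energy, moves the barrier, counted from the separated molecules, by 0.5 kcal/mol, which counts as about the same. For the arene solvent, going from the gas phase to a conductor-like polarizable continuum model of toluene at B3LYP-D3(BJ)/def2-SVP, in electronic energy, moves the barrier, counted from the separated molecules, by 0.3 kcal/mol, which counts as about the same, and going from the gas phase to the SMD (solvation model based on density) continuum model of toluene at B3LYP-D3(BJ)/def2-SVP, in electronic energy, moves the barrier, counted from the separated molecules, by 0.9 kcal/mol, which counts as about the same.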